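`c1ccc([N+:3](=[CH2:1])[O-:5])cc1.FC(F)(F)[C:8]#[CH:9]`

Which bonds change when the phenyl-bearing partner meets the trifluoromethyl alkyne, and how high is the barrier?

At the transition state the reacting atoms form a ring of five, C1, N3, O5, C8 and C9, and every bond that changes lies in that ring; the reaction as drawn is `c1ccc([N+:3](=[CH2:1])[O-:5])cc1.FC(F)(F)[C:8]#[CH:9]>>FC(F)(F)[C:8]1=[CH:9][CH2:1][N:3](c2ccccc2)[O:5]1`.

Take the left partner to begin with. Three of the ring atoms belong to it, and they form a chain: C1 is a methylene end, joined by a double bond to N3, and N3 is joined by a single bond to O5. N3 also bears the phenyl group. As drawn, N3 carries a formal positive charge and O5 a formal negative charge. The two ends of the chain are C1 and O5.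

Now the right partner. C8 and C9 are joined by a triple bond, C8 bears the trifluoromethyl group, and C9 bears one hydrogen.

Lay the two partners side by side, and the labels in the product tell you which end meets which. C1 is bonded to C9, and O5 is bonded to C8. So the alkyne carbon with the hydrogen ends up beside the methylene carbon, and the alkyne carbon with the trifluoromethyl group ends up on oxygen. Two bonds form in this one step, C1-C9 and O5-C8. C1-N3 drops to a single bond, and C9-C8 drops to a double bond. N3 now has three single bonds, to C1, to O5 and to the phenyl group, and the product is drawn with no formal charges. What you get is a five-membered ring with one double bond in it.

Energies are electronic, at B3LYP-D3(BJ)/def2-SVP; the barrier is counted from the complex of the two partners; each number in a solvent rests on single points at the gas-phase geometries and is set against the gas phase; 0.5 kcal/mol or less counts as about the same.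

For this step the calculation finds a barrier of 6.8 kcal/mol in the gas phase.

That barrier belongs to the saddle point with the ring of five atoms named at the start.

With the conductor-like model, acetonitrile raises the barrier by 1.1 kcal/mol; toluene raises it by 0.6 kcal/mol.

With SMD, acetonitrile raises the barrier by 0.6 kcal/mol; toluene raises it by 0.3 kcal/mol: the second counts as about the same as in the gas phase.

The conductor-like model and SMD lie within 0.5 kcal/mol of each other in the barrier, for each solvent.

Charges are IAO charges.

The labelled atoms are C1, N3 and O5 of the left partner and C8 and C9 of the right partner as drawn; at them C1-C9 and O5-C8 form, C1-N3 drops to a single bond, C9-C8 drops to a double bond, and N3-O5 is drawn single on both sides.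

Signs aside, the labelled atoms bear 0.19 e less charge at the transition state than at the reactant end of the path.

Of every 100 steps computed alike whose labelled atoms bear over 0.10 e less charge, signs aside, at the transition state, acetonitrile in the conductor-like model lowers the barrier in 31, leaves it about the same in 36 and raises it in 33: this step is one of the 33 with the higher barrier; in SMD acetonitrile raises this step's barrier.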